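On the page this is a diene and an alkene, and the groups tell you where to look. The diene `[CH2:7]=[CH:2][C:4](=[CH2:8])Cl` carries a chlorine on C4, an inner carbon, and C4 is bonded directly to the methylene end C8. The other end, C7, is a methylene too, bonded to C2, which bears only a hydrogen. The partner `O=C/[CH:6]=[CH:1]/c1ccco1` has its double bond between C6 and C1. C6 carries the aldehyde, and C1 carries the furan ring. Both molecules have two different ends, and the alkene can meet the diene in two ways.

In the para paths, C7-C6 and C8-C1 form, giving `O=C[C@@H:6]1[CH2:7][CH:2]=[C:4](Cl)[CH2:8][C@H:1]1c1ccco1`. The new six-membered ring runs C1, C8, C4, C2, C7, C6, with the chlorine carbon C4 opposite the aldehyde carbon C6. In the meta paths, C7-C1 and C8-C6 form, giving `O=C[C@@H:6]1[CH2:8][C:4](Cl)=[CH:2][CH2:7][C@H:1]1c1ccco1` on the endo meta path and `O=C[C@H:6]1[CH2:8][C:4](Cl)=[CH:2][CH2:7][C@@H:1]1c1ccco1` on the exo meta path. These two drawings are mirror images, and the hand shown is arbitrary: each meta path gives both enantiomers. Here the ring runs C1, C7, C2, C4, C8, C6, with C4 opposite the furan carbon C1. On every path, C2-C4 rises to a double bond, while C7-C2, C4-C8 and C6-C1 drop to a single bond. Each connectivity has two paths with the same bonds, and the names endo and exo tell them apart.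

What would someone make of this from the drawings alone? The forecaster reasoned that the aldehyde would pull density through the double bond and leave C1 depleted. It reasoned that the chlorine would donate into C8 and that C7 would be the weaker end. The forecaster expected that C8 with C1 and C7 with C6 would be the best match, and that the meta pairing would cost noticeably more. The forecaster reasoned that the aldehyde would gain a stabilizing contact with the inner diene carbons in the endo form, and that the furan ring would gain less from that position. The forecaster expected that the endo para path would be lowest, then exo para, then endo meta, with exo meta highest.

Energies are given in electronic energy at ωB97M-V/def2-TZVP//B3LYP-D3(BJ)/def2-SVP in the gas phase, unless something else is named, and a barrier is counted from the separated molecules. On the sequence of the four barriers, the blind forecast that the barriers would rise in the order the endo para path, the exo para path, the endo meta path and the exo meta path stays open: the calculation does not settle it: in rising order of the barrier in electronic energy above the separated molecules at ωB97M-V/def2-TZVP//B3LYP-D3(BJ)/def2-SVP in the gas phase: the exo para path, 18.4 kcal/mol, and the endo meta path, 19.0 kcal/mol, and the endo para path, 19.1 kcal/mol, and the exo meta path, 19.1 kcal/mol, about the same.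

Now to the transition states themselves, where the reacting atoms form a ring of six atoms on all four paths. For what follows, by bond order is meant the Wiberg bond order in the IAO basis, by charge the IAO charge, at B3LYP-D3(BJ)/def2-SVP. The transition state is early in all four paths.

Start with the exo para path. C7-C6 has covered 34% of the way to its product bond order at the transition state of the exo para path, and C8-C1 has covered 43% of the way to its product bond order. The endo para path makes the same two bonds. C7-C6 has covered 32% of the way to its product bond order at the transition state of the endo para path, and C8-C1 has covered 41% of the way to its product bond order.

On the meta side, the endo path has the other pair of bonds. C7-C1 has covered 39% of the way to its product bond order at the transition state of the endo meta path, and C8-C6 has covered 35% of the way to its product bond order. C7-C1 and C8-C6 are about equally far along at the transition state of the endo meta path. Then the exo meta path. C7-C1 has covered 39% of the way to its product bond order at the transition state of the exo meta path, and C8-C6 has covered 36% of the way to its product bond order.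

Now the exo para path and the endo meta path side by side. The barrier in electronic energy above the separated molecules at ωB97M-V/def2-TZVP//B3LYP-D3(BJ)/def2-SVP in the gas phase of the exo para path and that of the endo meta path lie 0.6 kcal/mol apart, which counts as about the same. The exo para path and the endo meta path lie too close to name a winner. Over all four paths there is a range of 0.7 kcal/mol between the lowest and the highest value of the barrier in electronic energy above the separated molecules at ωB97M-V/def2-TZVP//B3LYP-D3(BJ)/def2-SVP in the gas phase in the series.

Now the reaction energies. In rising order of the reaction energy in electronic energy between the separate, relaxed molecules of the two sides at ωB97M-V/def2-TZVP//B3LYP-D3(BJ)/def2-SVP in the gas phase: the endo meta path, -42.3 kcal/mol, and the exo meta path, -42.3 kcal/mol, and the endo para path, -41.9 kcal/mol, and the exo para path, -41.9 kcal/mol, about the same.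

How far do the barriers hang on the method? The method behind the geometries gives its own four values. The exo para path comes to a barrier on the exo para path of 12.3 kcal/mol in electronic energy above the separated molecules at B3LYP-D3(BJ)/def2-SVP in the gas phase. The endo meta path has a barrier on the endo meta path of 13.3 kcal/mol in electronic energy above the separated molecules at B3LYP-D3(BJ)/def2-SVP in the gas phase. The endo para path shows a barrier on the endo para path of 13.5 kcal/mol in electronic energy above the separated molecules at B3LYP-D3(BJ)/def2-SVP in the gas phase. The exo meta path comes to a barrier on the exo meta path of 13.3 kcal/mol in electronic energy above the separated molecules at B3LYP-D3(BJ)/def2-SVP in the gas phase.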